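Here is today's step, so put it in front of you: `COc1ccc([C:7](=[O:8])/[CH:6]=[C:4](/C)[O:3][CH:1]=O)cc1>>COc1ccc(/[C:7]([O:8][CH:1]=O)=[CH:6]/[C:4](C)=[O:3])cc1`. The forecaster pictured the formyl carbon C1 passing from one oxygen of the chain to the other. As drawn, from left to right, this step is a 1,5-shift of an acyl group between the two oxygens of an enol ester of a 1,3-dicarbonyl compound.

Now read the structures with me. What stands on the left? C1 sits on the enol oxygen O3, and O3 sits on C4, which carries the methyl group. C4 is double-bonded to C6, C6 is joined to C7, and C7 holds the ketone oxygen O8 and the methoxyphenyl ring. What has to change? O8-C1 forms and O3-C1 breaks. In the same step C7-C6 rises to a double bond, C4-O3 rises to a double bond, O8-C7 drops to a single bond and C6-C4 drops to a single bond.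

How would somebody with only these drawings reason from here? The forecaster pictured C1 roughly tetrahedral at the transition state and partly bonded to both oxygens. It reasoned that the reactant would lose the conjugation of its aryl ketone, but that the new enol ester double bond would gain from the ring. The forecaster concluded that the net change should be small and slightly uphill. The transition state should then be central. For the climb, the forecaster expected the methoxyphenyl ring to make O8 somewhat more nucleophilic. The small formyl hydrogen was thought to keep the cost of the ring down. Both points should ease the climb. The forecaster expected both partial bonds to C1 to be clearly stretched at the transition state. It expected the forming O8-C1 to be a shade longer than the breaking O3-C1.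

So what does the calculation find at the top of the path? The optimised structure has a single imaginary frequency of 324i cm-1. Along the path the bonds change in one stage. O8-C1 makes up 47% of the stretching of the two forming and breaking bonds in the imaginary mode, and O3-C1 makes up 53% of the stretching of the two forming and breaking bonds in the imaginary mode.

Take the bond that breaks. You start from O3-C1 at 1.37 Å at the reactant end of the path, and the saddle point has O3-C1 at 1.67 Å at the transition state. The forecast of 1.87 Å for O3-C1 was 0.20 Å too long.

Then the bond that forms. Here the saddle point has O8-C1 at 1.66 Å. The forecast of 1.93 Å for O8-C1 was 0.27 Å too long. The product carries O8-C1 at 1.37 Å at the product end of the path. Set side by side, O8-C1 at the transition state, 1.66 Å, and O3-C1, 1.67 Å, are about the same.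

How far have the bonds come? You need one convention for that: the charges are IAO charges and the bond orders are of Wiberg's kind, in the IAO basis, at B3LYP-D3(BJ)/def2-SVP. The saddle point carries O8-C1 with a bond order of 0.55 at the transition state and O3-C1 with a bond order of 0.54. In the chain you read C7-C6 with a bond order of 1.33 and C4-O3 with a bond order of 1.37. Beside them stand O8-C7 with a bond order of 1.34 and C6-C4 with a bond order of 1.38. O8-C1 stands at 54% of its change in bond order, and O3-C1 stands at 48% of its change in bond order. On average the two forming and breaking bonds stand at 51% of their change in bond order, with a synchronicity of 0.94 at the transition state. The blind forecast that the transition state would be central holds: the transition state is central.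

And the charges? On the formyl carbon you go from C1 with a charge of 0.42 e at the reactant end of the path to C1 with a charge of 0.42 e at the transition state. The ketone oxygen goes from O8 with a charge of -0.45 e at the reactant end of the path to O8 with a charge of -0.37 e at the transition state. The enol oxygen goes from O3 with a charge of -0.32 e at the reactant end of the path to O3 with a charge of -0.37 e at the transition state.

Now for the energies. Unless something else is named, an energy here is an enthalpy at ωB97M-V/def2-TZVP on geometries from B3LYP-D3(BJ)/def2-SVP in the gas phase, and a barrier is counted from the minimum at the reactant end of the path. Set the two ends of the path against each other and you get a reaction energy of 0.5 kcal/mol in enthalpy between the minima at the two ends of the path at ωB97M-V/def2-TZVP//B3LYP-D3(BJ)/def2-SVP in the gas phase. What of the climb itself? It comes out as a 10.3 kcal/mol barrier in enthalpy above the minimum at the reactant end of the path at ωB97M-V/def2-TZVP//B3LYP-D3(BJ)/def2-SVP in the gas phase. The blind forecast of 24.0 kcal/mol for the barrier in enthalpy above the minimum at the reactant end of the path at ωB97M-V/def2-TZVP//B3LYP-D3(BJ)/def2-SVP in the gas phase was 13.7 kcal/mol too high.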